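In `CO[C:3](=[CH2:7])[CH2:2][O:8][C:6](N(C)C)=[S:5]>>CO[C:3]([CH2:7][S:5][C:6](N(C)C)=[O:8])=[CH2:2]` the bond S5-C7 has to form. The bond O8-C2 has to break. As drawn, from left to right, this step is a concerted [3,3] rearrangement of an O-allylic thiono compound to the S-allylic thiolo compound. In the reactant, C3 carries a methoxy group and the methylene carbon C2, and it is joined by a double bond to C7, a methylene end. C2 is attached to O8, and O8 links it to the thiocarbonyl carbon C6, which bears a dimethylamino group and is double-bonded to S5. The chain of reacting atoms runs S5, C6, O8, C2, C3, C7, with S5 at one end and C7 at the other, and these two end atoms become bonded. At the saddle point the six atoms form a ring, with the chair shape. In the product, S5-C6 drops to a single bond and C6-O8 rises to a double bond, giving a carbonyl carbon C6 that bears the dimethylamino group and the sulfur S5. C3-C7 drops to a single bond and C2-C3 rises to a double bond, which makes C2 the new methylene end on C3, while C7 is a methylene carbon between C3 and S5. Gas phase, electronic energies, barriers from the reactant at its lowest located minimum; the geometries come from B3LYP-D3(BJ)/def2-SVP. From B3LYP-D3(BJ)/def2-SVP to B3LYP-D3(BJ)/def2-TZVP this step's barrier goes from 31.8 kcal/mol to 29.9 kcal/mol: by -1.9 kcal/mol. Of its class 201 steps are computed alike: for them that move has a median of -1.4 kcal/mol, and eight of ten lie between -2.1 kcal/mol and -0.8 kcal/mol: this step lies inside that span. For a next step computed alike expect the barrier at B3LYP-D3(BJ)/def2-TZVP within 0.7 kcal/mol of its barrier at B3LYP-D3(BJ)/def2-SVP plus the class's median: it held in eight of ten or more of these steps. On this step itself the barrier at B3LYP-D3(BJ)/def2-SVP lies 1.9 kcal/mol from the one at B3LYP-D3(BJ)/def2-TZVP; the median added brings it to 30.4 kcal/mol, 0.5 kcal/mol away: within the allowance. The 201 steps counted include this step.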